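In `c1ccc([CH:4]=[N+:5]=[N-:3])cc1.NC(=O)[CH:2]=[CH2:1]>>NC(=O)[C@@H:2]1[N:3]=[N:5][C@H:4](c2ccccc2)[CH2:1]1` two bonds have to be made: C4-C1 forms between the diazo carbon and the methylene end of the alkene, and N3-C2 forms between the terminal nitrogen and the alkene carbon that bears the amide group. No bond has to be broken outright: C4-N5 drops to a single bond, and C1-C2 drops to a single bond. The nitrogen-nitrogen link is drawn as a double bond on both sides of the arrow.

Take the partners in turn. The diazo compound `[N-:3]=[N+:5]=[CH:4]c1ccccc1` offers a chain of three atoms: C4 carries the phenyl ring and one hydrogen, N5 stands in the middle with a formal positive charge, and N3 stands at the end with a formal negative charge. In `[CH2:1]=[CH:2]C(N)=O`, C1 is the methylene end of the alkene, and C2 carries one hydrogen and the amide group. The two ends of the chain, C4 and N3, meet the two alkene carbons, with C4 paired to C1 and N3 paired to C2.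

The product `NC(=O)[C@H:2]1[CH2:1][C@@H:4](c2ccccc2)[N:5]=[N:3]1` is a ring of five atoms, in the drawn sequence C2, N3, N5, C4, C1. The methylene C1 stands between the carbon with the amide group and the carbon with the phenyl ring, and each of those two carbons is bonded to one ring nitrogen. The formal charges of the diazo unit are gone as drawn, and C2 and C4 are stereocentres. Each hydrogen stays on its carbon, and the amide group and the phenyl ring take no part in the listed bond changes.

The calculation locates a saddle point for this step: there the reacting atoms form a ring of five atoms, and the amide carbonyl group is s-cis to the reacting C1-C2 double bond. How high is that saddle point? Each number in a solvent rests on single points at the gas-phase geometries, in electronic energy at B3LYP-D3(BJ)/def2-SVP, and is set against the gas phase; the barrier is counted from the complex of the two partners; up to 0.5 kcal/mol counts as about the same. The calculation gives the ring closure a barrier of 12.6 kcal/mol in the gas phase. Acetonitrile raises the barrier by 0.3 kcal/mol in the conductor-like model and raises it by 0.5 kcal/mol in SMD: both count as about the same as in the gas phase. Toluene raises the barrier by 0.2 kcal/mol in the conductor-like model and raises it by 0.4 kcal/mol in SMD: both count as about the same as in the gas phase. Acetonitrile and toluene leave the barrier about where the other does, 0.1 kcal/mol apart, both in the conductor-like model. By charge is meant the IAO charge. The labelled atoms are the diazo atoms C4, N5 and N3 and the alkene carbons C1 and C2, and at them C4-C1 forms, N3-C2 forms, C4-N5 drops to a single bond and C1-C2 drops to a single bond. At the transition state the labelled atoms bear 0.17 e less charge, signs aside, than at the reactant end of the path. Take 100 steps computed alike whose labelled atoms bear over 0.10 e less charge, signs aside, at the transition state: acetonitrile in the conductor-like model lowers the barrier in 31 of them, leaves it about the same in 36 and raises it in 33; this step is among the 36 with about the same barrier; in SMD acetonitrile leaves this step's barrier about the same.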